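The reaction is `C=CC[N:9]=[N+:6]=[N-:7].Fc1cc(F)cc(C[C:1]#[CH:4])c1>>C=CC[n:9]1[n:6][n:7][cH:4][c:1]1Cc1cc(F)cc(F)c1`. On the azide, the allyl group sits on N9 at the substituted end, N7 stands at the open end, and N6 lies between them. As drawn, N6 bears the formal positive charge and N7 the formal negative charge. On the alkyne, C1 carries a methylene link to a benzene ring with two fluorine atoms, each meta to that link, and C4 carries hydrogen. The step drawn here, read from left to right, is a 1,3-dipolar cycloaddition of an azide to an alkyne. Two bonds form, N9-C1 and N7-C4, so the allyl group ends up on a ring nitrogen next to the carbon with the benzyl group. The product holds a five-membered ring built from N9, N6, N7, C4 and C1.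

How high is the climb to that ring, and how far below the start does the product lie? From the structures, the forecaster reasoned that the allyl group would act as an ordinary alkyl substituent. It thought that the benzyl group would also behave essentially as an alkyl group. The forecaster judged that the fluorinated ring stood too remote from the triple bond to conjugate strongly. The alkyne would then behave as a plain terminal alkyne, and the forecaster expected a slow step between unactivated partners. For the step as a whole, the forecaster reasoned that two pi bonds would give way to two new single bonds. It expected the new ring to add stabilisation of its own. It expected the loss of the full triple bond to add to the energy released.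

For the numbers from here on, unless the sentence names something else, read every energy as electronic energy at ωB97M-V/def2-TZVP on geometries from B3LYP-D3(BJ)/def2-SVP in the gas phase and every barrier as measured from the separated molecules. At the transition state the reacting atoms form a ring of five atoms. The calculation assigns this saddle point a barrier that comes to 17.5 kcal/mol in electronic energy above the separated molecules at ωB97M-V/def2-TZVP//B3LYP-D3(BJ)/def2-SVP in the gas phase. As to that height, the blind forecast of 28.0 kcal/mol for the barrier in electronic energy above the separated molecules at ωB97M-V/def2-TZVP//B3LYP-D3(BJ)/def2-SVP in the gas phase came out 10.5 kcal/mol too high.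

The same saddle point carries further numbers. On the geometries optimised at B3LYP-D3(BJ)/def2-SVP, the saddle point's and those of the minima on both sides, the barrier in electronic energy above the separated molecules in the gas phase comes to 10.4 kcal/mol at B3LYP-D3(BJ)/def2-SVP, 20.2 kcal/mol at B3LYP/6-31G(d), 20.4 kcal/mol at M06-2X/def2-TZVP, 16.8 kcal/mol at ωB97X-D/6-311+G(d,p) and 17.5 kcal/mol at ωB97M-V/def2-TZVP. Taking the shifts one at a time, set against B3LYP-D3(BJ)/def2-SVP, B3LYP/6-31G(d)//B3LYP-D3(BJ)/def2-SVP raises the barrier, counted from the separated molecules, by 9.8 kcal/mol; both barriers are in electronic energy in the gas phase. In the second comparison, set against B3LYP-D3(BJ)/def2-SVP, M06-2X/def2-TZVP//B3LYP-D3(BJ)/def2-SVP raises the barrier, counted from the separated molecules, by 10.0 kcal/mol; both barriers are in electronic energy in the gas phase. In the third, set against B3LYP-D3(BJ)/def2-SVP, ωB97X-D/6-311+G(d,p)//B3LYP-D3(BJ)/def2-SVP raises the barrier, counted from the separated molecules, by 6.4 kcal/mol; both barriers are in electronic energy in the gas phase.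

Continuum solvent comes in last. With the first of four continuum models, the barrier, counted from the separated molecules, rises by 1.9 kcal/mol on the way from the gas phase into a conductor-like polarizable continuum model of acetonitrile, at B3LYP-D3(BJ)/def2-SVP, in electronic energy. With the second, the barrier, counted from the separated molecules, moves by 0.6 kcal/mol on the way from the gas phase into the SMD (solvation model based on density) continuum model of acetonitrile, at B3LYP-D3(BJ)/def2-SVP, in electronic energy: the two values count as about the same. With the third, the barrier, counted from the separated molecules, rises by 1.2 kcal/mol on the way from the gas phase into a conductor-like polarizable continuum model of toluene, at B3LYP-D3(BJ)/def2-SVP, in electronic energy. With the fourth, the barrier, counted from the separated molecules, moves by 0.0 kcal/mol on the way from the gas phase into the SMD (solvation model based on density) continuum model of toluene, at B3LYP-D3(BJ)/def2-SVP, in electronic energy: the two values count as about the same.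

The step has a reaction energy that comes to -70.5 kcal/mol in electronic energy between the minima at the two ends of the path at ωB97M-V/def2-TZVP//B3LYP-D3(BJ)/def2-SVP in the gas phase. The same path has a reaction energy that comes to -69.4 kcal/mol in electronic energy between the minima at the two ends of the path at B3LYP-D3(BJ)/def2-SVP in the gas phase. Next comes a reaction energy that comes to -76.6 kcal/mol in electronic energy between the separate, relaxed molecules of the two sides at ωB97M-V/def2-TZVP//B3LYP-D3(BJ)/def2-SVP in the gas phase. The blind forecast of -62.0 kcal/mol for the reaction energy in electronic energy between the separate, relaxed molecules of the two sides at ωB97M-V/def2-TZVP//B3LYP-D3(BJ)/def2-SVP in the gas phase came out 14.6 kcal/mol too high.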